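In `O=[S:8]1CCC1.C[C:3](=[O:1])[O:5][OH:2]>>O=[S:8]1(=[O:2])CCC1.C[C:3]([OH:1])=[O:5]`, S8 is a member of a four-membered ring, flanked by two methylene carbons with a third methylene closing the ring, and it carries one exocyclic oxygen. In the partner, C3 bears a methyl group, a double bond to O1 and a single bond to O5, and O5 is joined to O2, the oxygen that carries H2. As drawn, from left to right, this step is an oxidation of a sulfoxide to a sulfone by a peracid. The barrier is computed for the neutral sulfoxide and the neutral peracid in the gas phase, so it gives no rate, and this step alone does not show how a sulfoxide compares with its sulfide. The sulfoxide `O=[S:8]1CCC1` meets the peracid `C[C:3](=[O:1])[O:5][OH:2]` at S8 and O2. S8-O2 forms and O2-O5 breaks, detaching O2 from the peracid. O2 also gives up its hydrogen: O2-H2 breaks and H2-O1 forms, carrying H2 across to the carbonyl oxygen of the peracid. At C3, C3-O1 drops to a single bond and O5-C3 rises to a double bond. The sulfone `O=[S:8]1(=[O:2])CCC1` now has two exocyclic oxygens on S8, and in the acid `C[C:3](=[O:5])[OH:1]` O1 bears the former H2 while O5 is the carbonyl oxygen. Geometries from B3LYP-D3(BJ)/def2-SVP; on them electronic energies in the gas phase, barriers from the separated molecules. This step's barrier reads 22.2 kcal/mol at M06-2X/def2-TZVP and 18.7 kcal/mol at ωB97M-V/def2-TZVP, a move by -3.5 kcal/mol. In its class, 44 steps computed alike, the same change comes to -3.4 kcal/mol in the median and to between -3.8 kcal/mol and -3.1 kcal/mol in eight of ten: this step lies inside that span. What carries over to a next step computed alike is the barrier at M06-2X/def2-TZVP plus the class's median, with an allowance of 0.4 kcal/mol, as an estimate of the barrier at ωB97M-V/def2-TZVP: in the class itself that held for eight of ten or more of the steps. This step's own barriers, 22.2 kcal/mol at M06-2X/def2-TZVP and 18.7 kcal/mol at ωB97M-V/def2-TZVP, differ by 3.5 kcal/mol; the class's median added gives a sum of 18.8 kcal/mol, 0.1 kcal/mol away: within the allowance. This step is one of the 44 steps counted.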